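The reactant `C[C:1]1=[C:3](C)[C:8](=O)[CH2:4]O1` is a five-membered ring that holds one oxygen atom. C1 is bonded to that ring oxygen and carries a methyl group. C3, drawn with a double bond to C1, carries the other methyl group. C8 is the carbonyl carbon, and C4 is the methylene carbon that stands between C8 and the ring oxygen. In the product `C[C:3](=[C:8]=O)[C:1]1(C)[CH2:4]O1` the methylene carbon, C1 and the oxygen make up a three-membered ring, and C8 is drawn with double bonds both to C3 and to its own oxygen. Written with labels, the change is `C[C:1]1=[C:3](C)[C:8](=O)[CH2:4]O1>>C[C:1]1([C:3](C)=[C:8]=O)O[CH2:4]1`. As drawn, C4-C1 forms and C4-C8 breaks. C8-C3 rises to a double bond, and C1-C3 drops to a single bond. The reacting atoms C1, C3, C8 and C4 form a ring of four atoms at the transition state.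

What would one anticipate from the drawings alone? The forecaster reasoned that the conjugated five-membered ring is given up for a small ring and a cumulated carbonyl unit. It reasoned that the product should therefore lie well above the reactant. The forecaster inferred that the saddle point should come late and should look like the product, and it thought that the forward barrier should exceed the reaction energy. On the sequence, the forecaster pictured the methylene carbon partly bonded to both C8 and C1 during the shift. It reasoned that the stretching of the old bond should come before the closure of the new one, because C1 would still be engaged in its double bond to C3. The forecaster assumed a single saddle point with no intermediate, so that the path would run in one stage.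

Two conventions are needed to follow the path. For the energies, barriers are counted from the minimum at the reactant end of the path; unless something else is named they are given in electronic energy, in the gas phase, at B3LYP-D3(BJ)/def2-SVP. For the bonding, by bond order is meant the Wiberg bond order in the IAO basis, by charge the IAO charge.

The place to look on the way from the reactant end is the methylene carbon and its two contacts, the old one to the carbonyl carbon and the new one to the oxygen-bearing carbon. In the computed path, at 23% of the stretch of the path in which the bonds change the electronic energy at B3LYP-D3(BJ)/def2-SVP in the gas phase is 60.5 kcal/mol above the minimum at the reactant end of the path, with C4-C1 at 2.04 Å (bond order 0.06), C4-C8 at 1.87 Å (0.74).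

The next thing to look at is the top of the profile, with the same two distances and bond orders. There, at 58% of that stretch the energy is 84.9 kcal/mol, with C4-C1 at 1.83 Å (bond order 0.49), C4-C8 at 2.13 Å (0.32). The calculation assigns to this step a barrier of 84.9 kcal/mol in electronic energy above the minimum at the reactant end of the path at B3LYP-D3(BJ)/def2-SVP in the gas phase. A single-point energy on the same geometries yields a barrier of 84.5 kcal/mol in electronic energy above the minimum at the reactant end of the path at ωB97M-V/def2-TZVP//B3LYP-D3(BJ)/def2-SVP in the gas phase.

Regarding the height, the blind forecast of 58.0 kcal/mol for the barrier in electronic energy above the minimum at the reactant end of the path at B3LYP-D3(BJ)/def2-SVP in the gas phase came out 26.9 kcal/mol too low. As to where the saddle point lies, the blind forecast that the transition state would be late does not hold: judged by how far the bond changes have come, the transition state is central. The forecast that C4-C8 would change before C4-C1 along the path has the numbers leaning in its favour: they put C4-C8 ahead, though not by enough on every measure for a firm call. On the shape of the profile, the forecast that the path would run in one stage holds: the path has a single stage.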